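Start with the groups on the reacting atoms, and read them straight off the drawing: `Fc1ccccc1[C@H:8]([CH:3]=[CH2:7])[O:9][C:1](C(Cl)(Cl)Cl)=[NH:4]>>Fc1ccccc1/[CH:8]=[CH:3]\[CH2:7][NH:4][C:1](C(Cl)(Cl)Cl)=[O:9]`. What sits on C8? A phenyl ring with a fluorine on the carbon next to its point of attachment, along with one hydrogen, the oxygen O9 and the vinyl carbon C3. What sits on C1? A trichloromethyl group, and besides that O9 by a single bond and N4 by a double bond. N4 carries one hydrogen. C3 carries one hydrogen too and is double-bonded to C7, a methylene end with two hydrogens. Walk along the reacting atoms of the left-hand molecule, `[CH2:7]=[CH:3][C@H:8]([O:9][C:1](=[NH:4])C(Cl)(Cl)Cl)c1ccccc1F`, and you pass N4, C1, O9, C8, C3 and C7, in that order, with N4 and C7 unbonded at the two ends of the chain. Now look at the right-hand molecule, `[O:9]=[C:1]([NH:4][CH2:7]/[CH:3]=[CH:8]\c1ccccc1F)C(Cl)(Cl)Cl`. There C8 carries the fluorinated ring, one hydrogen and a double bond to C3, C7 is a methylene group between C3 and N4, and C1 is the carbonyl carbon of an amide, with the trichloromethyl group on it and N4 as its nitrogen.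

As drawn, from left to right, this step is a [3,3]-sigmatropic rearrangement of an allylic imidate to an amide (the Overman type).

Which bonds have to change? Follow the labels. N4-C7 forms: the nitrogen ends up on the methylene end. O9-C8 breaks: the oxygen parts from the carbon that bears the fluorinated ring. Those two are the bonds made and lost. What happens to the double bonds? Take the three atoms N4, C1 and O9: N4-C1 drops to a single bond and C1-O9 rises to a double bond. Take the three atoms C7, C3 and C8: C3-C7 drops to a single bond and C8-C3 rises to a double bond. And the groups? The fluorinated ring stays on C8 and the trichloromethyl group stays on C1. C8 is a stereocentre in the left-hand drawing and an alkene carbon in the right-hand one. At the saddle point the six reacting atoms C1, N4, C7, C3, C8 and O9 form a ring, and that ring is a chair: they lie roughly as in the chair form of cyclohexane.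

How far a bond has come means the share that it has made of its change in Wiberg bond order between the path's two ends; energies are electronic, at B3LYP-D3(BJ)/def2-SVP, in the gas phase, counted from the minimum at the reactant end of the path. 30.2 kcal/mol up to the saddle point, -23.3 kcal/mol from end to end of the path. The saddle point in numbers: N4-C7 2.38 Å (bond order 0.20) and O9-C8 2.00 Å (bond order 0.36). 40%: so far, on the mean, the two forming and breaking bonds have come at the saddle point; over 221 steps of the class, computed alike, the median is 44%, and the middle eight tenths run from 41% to 47%: this step lies at the lower edge of that span, within a point of its end. Of these steps the half with a reaction energy of -20.4 kcal/mol or under has its saddle points at a median of 43%, the other half at 46%: 3 points apart, the more downhill half the less far along, but step by step the tie is weak (a correlation of +0.46 between reaction energy and progress; under +0.50): in this class the two halves do not part clearly; this step is of the more downhill half. Three classes, computed alike and ordered by their median reaction energies, each with that median and, behind it, the median of how far the bonds have come at its saddle points: a hydride shift from boron to carbon in the Lewis adduct of a borane and a carbonyl compound, 238 steps: -37.7 kcal/mol, 9%; this step's class, 221 steps: -20.4 kcal/mol, 44%; a four-centre beta-elimination of a 2-substituted ethylsilane, 117 steps: -7.2 kcal/mol, 54%. In 0 of every 100 steps of this step's class the bond that stands in N4-C7's place is further along at the saddle point than the one in O9-C8's, in 94 the other way round; in 6 the two are level or no call can be made; in this step O9-C8 is the further along. Within 3 points of the median of this step's class: there lie eight of ten or more of its steps, and so much a next step of the class has to allow for. With the geometries unchanged, a better level, ωB97M-V/def2-TZVP, gives this step a barrier of 37.6 kcal/mol and a reaction energy of -18.5 kcal/mol. At ωB97M-V/def2-TZVP the median reaction energy for this step's class would be about -17 kcal/mol in place of -20.4 kcal/mol.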